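Start at the reactant end of the path, before any bond has started to change. The molecule there is `C[C@@:5]1([CH:4]=O)[CH:7]=[CH:3][CH:2]=[C:9]1C1CCCC1`, and the other end of the path holds `C[C:5]1=[C:9](C2CCCC2)[CH:2]=[CH:3][C@H:7]1[CH:4]=O`. The step drawn here, read from left to right, is a [1,5]-sigmatropic shift of an acyl group around a cyclopentadiene ring.

Read the reactant atom by atom. The ring has five carbons. C5 is the one ring carbon with four single bonds: it carries a methyl group and the formyl carbon C4, and its two ring neighbours are C7 and C9. From C7 the ring runs on through C3 and C2 to C9. The two double bonds of the ring lie between C7 and C3 and between C2 and C9. C7, C3 and C2 each carry one hydrogen, and C9 carries the cyclopentyl group. So the carbon that gives up the formyl group bears a methyl group, the carbon that takes it up bears a hydrogen, and the cyclopentyl group stands on the other neighbour of C5.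

Now the bonds. C4-C5 breaks, and C4-C7 forms. The formyl group is carried from C5 over to its ring neighbour C7, and C4 keeps its oxygen and its hydrogen at both ends of the path. The ring bonds change in the same step: C5-C9 rises to a double bond, C3-C2 rises to a double bond, C7-C3 drops to a single bond, and C2-C9 drops to a single bond.

Now read the product the same way. C7 is the ring carbon with four single bonds, and it carries its hydrogen and the formyl group, with C5 and C3 as its ring neighbours. C5 keeps its methyl group and C9 keeps its cyclopentyl group, and these two substituted carbons are now joined by a double bond. The second double bond of the ring lies between C3 and C2, each with its hydrogen. The ring still has five carbons, and reactant and product are isomers. The formyl-bearing ring carbon is drawn with a defined configuration at both ends: C5 in the reactant, C7 in the product.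

Counted from the minimum at the reactant end of the path, the energies are electronic, at B3LYP-D3(BJ)/def2-SVP in the gas phase; how far a bond has come is measured by the share made of its change in Wiberg bond order from end to end of the path. 14.4 kcal/mol up to the saddle point, -0.5 kcal/mol from end to end of the path. At the saddle point C4-C7 measures 1.83 Å (bond order 0.48) and C4-C5 measures 1.84 Å (bond order 0.46). On the mean the two forming and breaking bonds have come 50% of their way at the saddle point; the 97 steps of its class computed alike show a median of 50%, eight of ten between 48% and 52%: this step lies inside that span. Of these steps the half with a reaction energy of -1.7 kcal/mol or under has its saddle points at a median of 49%, the other half at 50%: within a point of each other: in this class the two halves do not part; this step is of the half with the higher reaction energies. Beside two other classes computed alike, from the most downhill on, each with its median reaction energy and the median of how far the bonds have come at its saddle points: 31 steps of the kind a gas-phase insertion of a singlet carbene into the O-H bond of a single alcohol molecule: -60.7 kcal/mol, 59%; 53 steps of the kind a [2+2] cycloaddition of a ketene with an alkene to a cyclobutanone: -28.4 kcal/mol, 41%; this step's own class, 97 steps: -1.7 kcal/mol, 50%. Eight of ten or more of the steps of this step's class keep within 2 points of its median; allow for as much on a next step of the class.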